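`CC(C)[CH:5](C)[NH2:7].O=[C:2]=[NH:4]`

The reacting carbon of the amine, C5, carries a methyl group, an isopropyl group, H5 and the nitrogen N7, and N7 carries H7 and one other hydrogen; the partner is isocyanic acid, where C2 stands between an oxygen and N4, with a double bond to each, and N4 carries one hydrogen: `CC(C)[CH:5](C)[NH2:7].O=[C:2]=[NH:4]>>[H]/[N:7]=[C:5](\C)C(C)C.O=[CH:2][NH2:4]`. In this step a carbon-hydrogen bond forms, a hydrogen-nitrogen bond forms, a carbon-hydrogen bond breaks, a hydrogen-nitrogen bond breaks, a carbon-nitrogen single bond becomes a double bond and a carbon-nitrogen double bond becomes a single bond; the steps of its class, steps that start from two molecules, taken from a public data set and computed anew, all share this pattern of bonds between the same elements. For the class it counts which bonds change and which of them share an atom, nothing else in the molecules; no member has more than 9 non-hydrogen atoms. The amine has a hydrogen to give at each of two neighbouring atoms, and the acid has two atoms to take them: C2, which carries no hydrogen as drawn, and N4. Two hydrogens pass from the amine to the acid. H5 stays on carbon throughout, passing from C5 to C2: C5-H5 breaks and C2-H5 forms. H7 stays on nitrogen throughout, passing from N7 to N4: N7-H7 breaks and N4-H7 forms. C5-N7 rises to a double bond, and N4-C2 drops to a single bond. At the saddle point the reacting atoms form a ring of six atoms. The new molecules are an imine, `[H]/[N:7]=[C:5](\C)C(C)C`, with one hydrogen on N7 and none on C5, and formamide, `[NH2:4][CH:2]=O`, with the former H5 on C2 and two hydrogens on N4. Electronic energies in the gas phase, barriers from the separated molecules; both levels on geometries from B3LYP-D3(BJ)/def2-SVP. 28.6 kcal/mol at B3LYP-D3(BJ)/def2-SVP, 39.2 kcal/mol at ωB97M-V/def2-TZVP: this step's barrier moves by +10.6 kcal/mol between the two. Eight of ten of the 33 steps of its class computed alike show a move between +10.0 kcal/mol and +12.0 kcal/mol, with a median of +10.6 kcal/mol: this step lies inside that span. In eight of ten or more of these steps the class's median, added to the barrier at B3LYP-D3(BJ)/def2-SVP, gave the barrier at ωB97M-V/def2-TZVP to within 1.4 kcal/mol: on a next step of the class computed alike allow for that much. Left as it stands, this step's 28.6 kcal/mol at B3LYP-D3(BJ)/def2-SVP lies 10.6 kcal/mol from its barrier at ωB97M-V/def2-TZVP; once the median is added the distance is 0.0 kcal/mol (the sum: 39.2 kcal/mol): within the allowance. The 33 steps counted include this step.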